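`C[C:2]1=[N:3][C:4](=O)[CH:5]=N1`

A: Start from the bonds. C2-C5 forms and C4-C5 breaks. That is the whole skeletal change in `C[C:2]1=[N:3][C:4](=O)[CH:5]=N1>>C[C:2]1([N:3]=[C:4]=O)N=[CH:5]1`.

B: Let me read it off the drawing. The reactant `C[C:2]1=[N:3][C:4](=O)[CH:5]=N1` is a ring of five atoms. C2 bears the methyl group and is joined to N3 by a double bond. N3 is joined to the carbonyl carbon C4, and C4 to C5.

A: Yes. In the product `C[C:2]1([N:3]=[C:4]=O)N=[CH:5]1` the carbonyl carbon has left the ring. C2-N3 drops to a single bond, and C4-N3 rises to a double bond. N3, C4 and the oxygen then hang from C2 as an isocyanate group.

B: And C5 is now bonded to C2, with the unlabelled nitrogen still bridging them. So a ring of three atoms is left in the product.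

A: Right. At the saddle point the reacting atoms C2, N3, C4 and C5 form a ring of four atoms.

B: Where were the structures located?

A: The saddle point and the minima on both sides were optimised at B3LYP-D3(BJ)/def2-SVP in the gas phase. Every other level is a single point on those geometries.

B: Then my questions are these. How high is the barrier for this migration? What does the dispersion term do to it? By how much does the number differ at each of the other levels?

A: The convention comes before any energy: what follows is electronic energy at B3LYP-D3(BJ)/def2-SVP in the gas phase wherever nothing else is named, with each barrier counted from the minimum at the reactant end of the path.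

B: Take the dispersion term, then.

A: At B3LYP-D3(BJ)/def2-SVP, in electronic energy, the D3(BJ) dispersion term moves the barrier, counted from the minimum at the reactant end of the path, by 0.0 kcal/mol, which counts as about the same.

B: What happens at the next level?

A: In electronic energy in the gas phase, the change from B3LYP-D3(BJ)/def2-SVP to M06-2X/def2-TZVP//B3LYP-D3(BJ)/def2-SVP raises the barrier, counted from the minimum at the reactant end of the path, by 1.2 kcal/mol.

B: And the other one?

A: There, in electronic energy in the gas phase, the change from B3LYP-D3(BJ)/def2-SVP to ωB97M-V/def2-TZVP//B3LYP-D3(BJ)/def2-SVP raises the barrier, counted from the minimum at the reactant end of the path, by 1.2 kcal/mol.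

B: Those are the shifts. Now the barriers themselves.

A: For the step from `CC1=NC(=O)C=N1` to `CC1(N=C=O)C=N1`, the barrier in electronic energy above the minimum at the reactant end of the path in the gas phase, always with the saddle point and the minima on both sides as optimised at B3LYP-D3(BJ)/def2-SVP, comes to 68.6 kcal/mol at B3LYP-D3(BJ)/def2-SVP, 68.6 kcal/mol at B3LYP/def2-SVP, 69.8 kcal/mol at M06-2X/def2-TZVP and 69.8 kcal/mol at ωB97M-V/def2-TZVP.

B: What about the energy between the two minima? Begin with the geometry's own level.

A: The optimised minima yield a reaction energy in electronic energy between the minima at the two ends of the path at B3LYP-D3(BJ)/def2-SVP in the gas phase that comes to 21.6 kcal/mol.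

B: With the dispersion term left out?

A: That single point has a reaction energy in electronic energy between the minima at the two ends of the path at B3LYP/def2-SVP//B3LYP-D3(BJ)/def2-SVP in the gas phase that comes to 21.2 kcal/mol.

B: Then the remaining two levels.

A: In the calculation the next entry is a reaction energy in electronic energy between the minima at the two ends of the path at M06-2X/def2-TZVP//B3LYP-D3(BJ)/def2-SVP in the gas phase that comes to 19.9 kcal/mol.

B: And the closing one?

A: The remaining single point has a reaction energy in electronic energy between the minima at the two ends of the path at ωB97M-V/def2-TZVP//B3LYP-D3(BJ)/def2-SVP in the gas phase that comes to 24.2 kcal/mol.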